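What stands on the reacting atoms of `COc1ccc([C:7](=[CH2:9])/[CH:3]=[CH:6]\[CH3:2])cc1`? C7 carries the para-methoxyphenyl ring and is joined by a double bond to the methylene carbon C9. C7 is also bonded to C3, and C3 is joined by a cis double bond to C6, which bears the methyl carbon C2 with its hydrogen H2. In the product `COc1ccc(/[C:7]([CH3:9])=[CH:3]/[CH:6]=[CH2:2])cc1` that hydrogen stands on C9. So H2-C2 breaks and H2-C9 forms. C2-C6 rises to a double bond and C3-C7 rises to a double bond. C6-C3 drops to a single bond and C7-C9 drops to a single bond.

What could be said of the energies from the drawings alone? The forecaster reasoned that the hydrogen would pass over the five-carbon chain in one concerted, pericyclic event. It thought that the cis double bond would bring the methyl group toward the far terminus. The forecaster expected no charge to build up, and it thought that the aryl group would play only a small part. It reasoned that the aryl group could stabilise the delocalised saddle point a little, so it expected a barrier close to that of a simple pentadiene or slightly beneath it. For the reaction energy the forecaster compared the two isomers. It expected the product to be the more stable one, since its aryl-bearing double bond would be more substituted and the cis arrangement would be gone.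

Before any energy is quoted, what has to be fixed is its meaning: unless something else is named, an energy here is an electronic energy at ωB97M-V/def2-TZVP on geometries from B3LYP-D3(BJ)/def2-SVP in the gas phase, and a barrier is counted from the reactant at its lowest located minimum. How high, then, is the climb? The calculation finds a 36.4 kcal/mol barrier in electronic energy above the reactant at its lowest located minimum at ωB97M-V/def2-TZVP//B3LYP-D3(BJ)/def2-SVP in the gas phase. On that height, the blind forecast of 34.0 kcal/mol for the barrier in electronic energy above the reactant at its lowest located minimum at ωB97M-V/def2-TZVP//B3LYP-D3(BJ)/def2-SVP in the gas phase lies 2.4 kcal/mol under the calculated value. The blind forecast of -4.0 kcal/mol for the reaction energy in electronic energy between the separate, relaxed molecules of the two sides at ωB97M-V/def2-TZVP//B3LYP-D3(BJ)/def2-SVP in the gas phase lies 2.0 kcal/mol under the calculated value and counts as a hit.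

From which starting point is that counted, and is there another? Following the path back from the saddle point leads to a minimum of its own, and from there one has a 36.7 kcal/mol barrier in electronic energy above the minimum at the reactant end of the path at ωB97M-V/def2-TZVP//B3LYP-D3(BJ)/def2-SVP in the gas phase.

What do other levels make of the same geometries? Set side by side, the barrier in electronic energy above the reactant at its lowest located minimum in the gas phase, always with the saddle point and the minima on both sides as optimised at B3LYP-D3(BJ)/def2-SVP, comes to 32.2 kcal/mol at B3LYP-D3(BJ)/def2-SVP, 36.0 kcal/mol at M06-2X/def2-TZVP, 30.4 kcal/mol at PBE0-D3(BJ)/def2-SVP, 31.1 kcal/mol at PBE0-D3(BJ)/def2-TZVP and 36.4 kcal/mol at ωB97M-V/def2-TZVP. Against the level of the geometry itself, going from B3LYP-D3(BJ)/def2-SVP to M06-2X/def2-TZVP//B3LYP-D3(BJ)/def2-SVP, in electronic energy in the gas phase, raises the barrier, counted from the reactant at its lowest located minimum, by 3.9 kcal/mol. In the other direction, going from B3LYP-D3(BJ)/def2-SVP to PBE0-D3(BJ)/def2-SVP//B3LYP-D3(BJ)/def2-SVP, in electronic energy in the gas phase, lowers the barrier, counted from the reactant at its lowest located minimum, by 1.8 kcal/mol.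

What does a surrounding medium do? For the polar case, going from the gas phase to the SMD (solvation model based on density) continuum model of acetonitrile at B3LYP-D3(BJ)/def2-SVP, in electronic energy, moves the barrier, counted from the reactant at its lowest located minimum, by 0.8 kcal/mol, which counts as about the same. For the other medium, going from the gas phase to the SMD (solvation model based on density) continuum model of toluene at B3LYP-D3(BJ)/def2-SVP, in electronic energy, moves the barrier, counted from the reactant at its lowest located minimum, by 0.6 kcal/mol, which counts as about the same.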